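The drawing `CC(=O)N(C)[C:1](/[CH:5]=[CH:3]\[CH:8]=[CH2:9])=[C:4]=O>>CC(=O)N(C)[C:1]1=[CH:5][CH:3]=[CH:8][CH2:9][C:4]1=O` gives the groups on the reacting atoms directly. The step drawn here, read from left to right, is a six-electron ring closure of a dienylketene to a cyclohexa-2,4-dienone. In the reactant, C1 is the substituted carbon of a ketene: it is doubly bonded to C4, and C4 is doubly bonded to oxygen, so C4 carries no other substituent. Beyond C4, C1 bears two groups. One is an amide nitrogen, which carries a methyl group and an acetyl group; the other is C5, an atom of the dienyl chain. That chain runs C5, C3, C8, C9, with double bonds between C5 and C3 and between C8 and C9. The double bond between C5 and C3 is drawn cis, with C1 and C8 on the same side of it. C5, C3 and C8 each bear one hydrogen, and C9 is a methylene end with two hydrogens. The acetyl group and the methyl group on nitrogen lie outside the bonds that change. One bond forms, C4-C9, and no bond breaks. C4-C1 drops to a single bond, C5-C3 drops to a single bond and C8-C9 drops to a single bond. C1-C5 rises to a double bond and C3-C8 rises to a double bond. No hydrogen changes its atom. The new C4-C9 bond closes a six-membered carbon ring, in which C4 is now a ketone carbon bearing its oxygen, C1 and C9; C9 is a ring methylene, and C1 keeps the amide nitrogen. On geometries from B3LYP-D3(BJ)/def2-SVP throughout: electronic energies in the gas phase, with barriers from the reactant at its lowest located minimum. At B3LYP-D3(BJ)/def2-SVP this step's barrier is 8.2 kcal/mol, at ωB97M-V/def2-TZVP 10.2 kcal/mol: a move by +2.0 kcal/mol. The class's own record, 66 steps computed alike: a median move of +2.7 kcal/mol, eight of ten from +2.2 kcal/mol to +3.2 kcal/mol: this step lies under the lower end of that span. Add the class's median to a barrier at B3LYP-D3(BJ)/def2-SVP: in eight of ten or more of these steps the sum lay within 0.5 kcal/mol of the barrier at ωB97M-V/def2-TZVP; on a next step of the class allow for as much. For this step the sum is 10.9 kcal/mol and the barrier at ωB97M-V/def2-TZVP 10.2 kcal/mol: 0.7 kcal/mol apart, outside the allowance; without the median added the miss is 2.0 kcal/mol; this step is one of the 66 steps counted.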